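`N#CC[C:9](CC#N)=[S+:7][O-:8].c1coc(C[C:6]#[CH:1])n1>>N#CC[C:9]1(CC#N)[S:7][O:8][CH:1]=[C:6]1Cc1ncco1`

`N#CC[C:9](CC#N)=[S+:7][O-:8].FC(F)(F)C[C:6]#[CH:1]>>N#CC[C:9]1(CC#N)[S:7][O:8][CH:1]=[C:6]1CC(F)(F)F`

Taken from left to right as drawn, the one reaction is a 1,3-dipolar cycloaddition of a sulfine (a thiocarbonyl oxide) to an alkyne and so is the other.

The oxazol-2-yl member and the trifluoromethyl member have one and the same sulfine on the left-hand side: C9 bears two cyanomethyl groups and is double-bonded to S7, which carries a formal positive charge and is joined to O8, which carries a formal negative charge. Beside the sulfine stands, in each member, an alkyne whose terminal carbon C1 bears hydrogen and is triple-bonded to C6, with a methylene group on C6. The right-hand side of each member is a single molecule with no formal charges, built on a ring of five atoms in the sequence C9, S7, O8, C1, C6. Two bonds form in both members: C9-C6 and O8-C1. C9-S7 drops to a single bond, and C6-C1, a triple bond on the left-hand side, is a double bond on the right-hand side. The one group that is changed stands on the methylene carbon attached to C6. In the oxazol-2-yl member it is an oxazole ring, joined through the carbon between its ring oxygen and ring nitrogen; in the trifluoromethyl member it is a trifluoromethyl group. On both sides of each member, that methylene carbon separates the group from C6, and the group is attached to no atom whose bonds change. On the right-hand side, C6 is a ring atom and the methylene carbon stands outside the new ring.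

Two reaction energies within 1.0 kcal/mol of each other are too close to call; otherwise the more negative one is named as the lower; the structures of reactants and products were optimised once, at B3LYP-D3(BJ)/def2-SVP, and both levels use them; what is compared throughout is the electronic reaction energy in the gas phase; right-hand side less left-hand side, taken between the separate, relaxed molecules of the two sides: that is either member's reaction energy.

At B3LYP-D3(BJ)/def2-SVP the reaction energy of the oxazol-2-yl member is -68.1 kcal/mol and that of the trifluoromethyl member -66.3 kcal/mol: the oxazol-2-yl member is lower in reaction energy by 1.8 kcal/mol.

The oxazol-2-yl member's reaction energy at B3LYP-D3(BJ)/def2-TZVP amounts to -49.1 kcal/mol, the trifluoromethyl member's to -46.5 kcal/mol; the difference comes to 2.6 kcal/mol, and the lower value belongs to the oxazol-2-yl member.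

The difference, the trifluoromethyl member's reaction energy less the oxazol-2-yl member's, is itself a reaction energy: that of a formal exchange, the trifluoromethyl member's reaction run forwards and the oxazol-2-yl member's run backwards.

Between B3LYP-D3(BJ)/def2-SVP and B3LYP-D3(BJ)/def2-TZVP the shifts in reaction energy are +19.0 kcal/mol for the oxazol-2-yl member, +19.8 kcal/mol for the trifluoromethyl member; with its sign, the difference is +1.8 kcal/mol before and +2.6 kcal/mol after the change, 0.8 kcal/mol apart.

In this class, where 566 pairs of 461 reactions are counted, a reaction energy shifts by 18.9 kcal/mol in the median, a difference by 0.6 kcal/mol (sizes only); eight in ten differences change by 1.3 kcal/mol at most; a lower member is named at B3LYP-D3(BJ)/def2-SVP in 435 pairs; at B3LYP-D3(BJ)/def2-TZVP that member stays lower in 389, gives way in none, and the call is too close in 46; this pair is part of that count.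

Given a further pair from this class, the difference at B3LYP-D3(BJ)/def2-SVP serves as the estimate at B3LYP-D3(BJ)/def2-TZVP, to within 1.3 kcal/mol eight times out of ten; the lower member stays the lower in 389 of 435 pairs that can be ranked; the 0.6 kcal/mol of a difference compares with 18.9 kcal/mol for a reaction energy on its own: at least double; the 1.3 kcal/mol reflects how the differences scatter, not how accurate either level is.

This pair: a change of 0.8 kcal/mol in the difference, within the 1.3 kcal/mol that covers eight pairs in ten; the oxazol-2-yl member stays the lower member, at B3LYP-D3(BJ)/def2-SVP and at B3LYP-D3(BJ)/def2-TZVP.

How often such an estimate holds was counted on some computed cases of the class; for further cases it may hold less often.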